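`Cl[C:9]#[N+:4][O-:6].CC[C:2](C)=[S:3]`

Notes to self on this cycloaddition series, for later.

Start with what sits on the reacting atoms. One partner stays the same in all six members, `CC[C:2](C)=[S:3]`: C2 carries a methyl group and an ethyl group and is double-bonded to S3. The other partner is a three-atom chain, C9, N4, O6, with a formal plus on N4 and a formal minus on O6. C9 holds the group that varies, and that group is bonded directly to a reacting atom. The chloro member shows the whole change as drawn: `Cl[C:9]#[N+:4][O-:6].CC[C:2](C)=[S:3]>>CC[C@@:2]1(C)[O:6][N:4]=[C:9](Cl)[S:3]1`.

Bonds, the same for everybody: C9-S3 forms and O6-C2 forms. S3-C2 drops to a single bond, and C9-N4 goes from triple to double as drawn. The two partners meet end to end, and at the transition state the reacting atoms form a ring of five atoms. Going round the drawn product ring: C2, S3, C9, N4, O6. The varied group stays outside that ring, on C9.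

What differs, reading the partners only. Two members put a halogen on C9: the chloro member above and the bromo member, `[O-:6][N+:4]#[C:9]Br`. Three put a carbon there: the methyl member, `C[C:9]#[N+:4][O-:6]`, the trifluoromethyl member, `[O-:6][N+:4]#[C:9]C(F)(F)F`, and the vinyl member, `C=C[C:9]#[N+:4][O-:6]`, which has a carbon-carbon double bond next to C9. The hydrogen member, `[CH:9]#[N+:4][O-:6]`, stands alone with a bare hydrogen on C9. Ring size and the set of changing bonds are identical throughout, and the atom attached to C9 is the one thing to sort by.

How high is each barrier? Convention for these notes: the level is ωB97M-V/def2-TZVP//B3LYP-D3(BJ)/def2-SVP in the gas phase and the energies are given in electronic energy, unless something else is named; a barrier is counted from the separated molecules. Going by the calculation, in rising order of the barrier in electronic energy above the separated molecules at ωB97M-V/def2-TZVP//B3LYP-D3(BJ)/def2-SVP in the gas phase: the chloro member, 2.1 kcal/mol; the methyl member, 3.2 kcal/mol, and the vinyl member, 3.2 kcal/mol, and the bromo member, 3.3 kcal/mol, about the same; the trifluoromethyl member, 4.6 kcal/mol; the hydrogen member, 5.7 kcal/mol. The series spans a range of 3.6 kcal/mol between the lowest and the highest value of the barrier in electronic energy above the separated molecules at ωB97M-V/def2-TZVP//B3LYP-D3(BJ)/def2-SVP in the gas phase in the series.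

Now for the saddle point itself, with terms fixed: by bond order is meant the Wiberg bond order in the IAO basis, by charge the IAO charge, at B3LYP-D3(BJ)/def2-SVP. How far has the reaction come there? The transition state is early in all six members. Which of the two new bonds has come further? Take the methyl member: C9-S3 has covered 24% of the way to its product bond order at the transition state of the methyl member, and O6-C2 has covered 24% of the way to its product bond order. C9-S3 and O6-C2 are about equally far along at the transition state of the methyl member. For a halogen on C9, here is the chloro member: C9-S3 has covered 20% of the way to its product bond order at the transition state of the chloro member, and O6-C2 has covered 16% of the way to its product bond order.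

Next quantity: the charge on C9, the atom that holds the varied group. In rising order of the charge on C9 at the transition state: the hydrogen member, -0.13 e, and the bromo member, -0.12 e, about the same; the trifluoromethyl member, -0.06 e, and the chloro member, -0.05 e, about the same; the vinyl member, 0.05 e, and the methyl member, 0.06 e, about the same. Does that charge go along with the barrier? Among the six members, in seven of the ten pairs that differ in both, the lower barrier in electronic energy above the separated molecules at ωB97M-V/def2-TZVP//B3LYP-D3(BJ)/def2-SVP in the gas phase goes with the more positive charge on C9 at the transition state, in the other three with the more negative: the two do not go one way together; in two further pairs the barrier differs though that charge does not.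

Now the reaction energies. Every member ends in the same five-membered ring, with its own group still on the ring carbon between sulfur and nitrogen. In the calculation, in rising order of the reaction energy in electronic energy between the separate, relaxed molecules of the two sides at ωB97M-V/def2-TZVP//B3LYP-D3(BJ)/def2-SVP in the gas phase: the chloro member, -58.0 kcal/mol; the bromo member, -55.3 kcal/mol; the trifluoromethyl member, -53.6 kcal/mol; the vinyl member, -49.6 kcal/mol; the methyl member, -48.5 kcal/mol, and the hydrogen member, -48.3 kcal/mol, about the same. Does the reaction energy go along with the barrier here? Among the six members, in nine of the eleven pairs that differ in both, the lower barrier in electronic energy above the separated molecules at ωB97M-V/def2-TZVP//B3LYP-D3(BJ)/def2-SVP in the gas phase goes with the lower reaction energy between the separate, relaxed molecules of the two sides, in the other two with the higher; in one further pair the barrier differs though the reaction energy does not.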